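Look at the two reacting ends in `CCOC(=O)/[C:1](C)=[S+:7]/[O-:5].CC(=O)[C:8]#[CH:4]>>CCOC(=O)[C@@:1]1(C)[S:7][O:5][C:8](C(C)=O)=[CH:4]1`. On the left, C1 carries an ester group and a methyl group and stands double-bonded to S7, which holds O5; the drawing puts a plus charge on S7 and a minus charge on O5. In the alkyne, C8 carries an acetyl group, and C4 is the open end with its one hydrogen. The ketone carbonyl sits right next to C8, and the ester carbonyl right next to C1. On the right, C1 is bonded to C4 and O5 to C8, which closes a ring of five atoms holding C1, S7, O5, C8 and C4. Two bonds form, C1-C4 and O5-C8. C1-S7 drops to a single bond, and C4-C8, drawn triple on the left, stands double in the ring.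

The step drawn here, read from left to right, is a 1,3-dipolar cycloaddition of a sulfine (a thiocarbonyl oxide) to an alkyne. This sulfine has two forms, and this step starts from the one with the larger group on carbon across from the oxygen; its barrier and reaction energy count from that form alone.

Two questions for anyone planning to run this. How high is the climb to the saddle point, and how much does that figure move when the method changes?

A barrier is like a yield to me: it comes with its conditions beside it. Unless the sentence names something else, read every energy as electronic energy at ωB97M-V/def2-TZVP on geometries from B3LYP-D3(BJ)/def2-SVP in the gas phase and every barrier as measured from the separated molecules. On that footing the calculation gives a 20.9 kcal/mol barrier above the separated molecules, in electronic energy at ωB97M-V/def2-TZVP//B3LYP-D3(BJ)/def2-SVP in the gas phase.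

What happens to that figure when the structures stay put and only the method changes? Level after level on the same structures (the saddle point and the minima on both sides, from B3LYP-D3(BJ)/def2-SVP), the barrier in electronic energy above the separated molecules in the gas phase reads 10.4 kcal/mol at B3LYP-D3(BJ)/def2-SVP, 9.8 kcal/mol at PBE0-D3(BJ)/def2-SVP, 23.5 kcal/mol at ωB97X-D/def2-TZVP and 20.9 kcal/mol at ωB97M-V/def2-TZVP. Now each against the level that made the geometries. From B3LYP-D3(BJ)/def2-SVP to PBE0-D3(BJ)/def2-SVP//B3LYP-D3(BJ)/def2-SVP the barrier, counted from the separated molecules, moves by 0.6 kcal/mol: the two values count as about the same; both barriers are in electronic energy in the gas phase. Next, from B3LYP-D3(BJ)/def2-SVP to ωB97X-D/def2-TZVP//B3LYP-D3(BJ)/def2-SVP the barrier, counted from the separated molecules, rises by 13.1 kcal/mol; both barriers are in electronic energy in the gas phase.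

Where does the step end up once the ring has closed? The step shows a reaction energy that comes to -45.7 kcal/mol between the minima at the two ends of the path, in electronic energy at ωB97M-V/def2-TZVP//B3LYP-D3(BJ)/def2-SVP in the gas phase. The same step shows a reaction energy that comes to -52.2 kcal/mol between the minima at the two ends of the path, in electronic energy at B3LYP-D3(BJ)/def2-SVP in the gas phase.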